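`CCC(=O)C[CH2:8][C:5](C)(C)[S@@:6](C)=[O:7]>>CCC(=O)C[CH:8]=[C:5](C)C.C[S:6][OH:7]`

`C[S@:6](=[O:7])[C:5](C)(C)[CH2:8]CC(=O)C(F)(F)F>>C[S:6][OH:7].C[C:5](C)=[CH:8]CC(=O)C(F)(F)F`

The two reactions shown share their class: either one, taken from left to right as drawn, is a sulfoxide syn elimination.

In the propanoyl member and the trifluoroacetyl member alike, one molecule stands on the left-hand side and two stand on the right-hand side. The left-hand molecule in each is a ketone whose carbonyl carbon leads through a methylene group to C8. This atom carries H8 and is bonded to C5, which bears two methyl groups and S6; S6 bears a methyl group and O7. The right-hand side of each holds an unsaturated ketone, with C8 and C5 now joined by a double bond, and a small molecule in which S6 is bonded to O7 and O7 to the former H8. The same changes apply to both members: H8-O7 forms, H8-C8 breaks, C5-S6 breaks, S6-O7 drops to a single bond, and C8-C5 rises to a double bond. The one group that is changed stands on the carbonyl carbon: an ethyl group in the propanoyl member, a trifluoromethyl group in the trifluoroacetyl member. On each side of each reaction it sits further off from the atoms whose bonds change, with the carbonyl carbon and the methylene group between it and C8.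

What is compared throughout is the reaction energy at B3LYP-D3(BJ)/def2-SVP in the gas phase; the four numbers rest on the structures optimised at B3LYP-D3(BJ)/def2-SVP, on which the harmonic frequencies are computed at the same level; either member's reaction energy is a difference between the separate, relaxed molecules of the two sides: right-hand side less left-hand side; a difference of 1.0 kcal/mol or less is too close to call; above that, the lower reaction energy is the more negative or less positive one; the conditions behind a free energy are an ideal gas at 1 atm for each molecule, and 298.15 K; where one molecule becomes two, vibration is traded for the free motion of a further molecule, and the entropy so gained puts the reaction energy in free energy below the electronic one. The reaction energies in electronic energy are 13.1 kcal/mol (the propanoyl member) and 11.9 kcal/mol (the trifluoroacetyl member); the two differ by 1.2 kcal/mol, with the trifluoroacetyl member the lower. In free energy the reaction energy of the propanoyl member is -3.9 kcal/mol and that of the trifluoroacetyl member -7.1 kcal/mol; the trifluoroacetyl member's reaction energy is the lower of the two, by 3.2 kcal/mol. On paper, the trifluoroacetyl member's reaction forwards and the propanoyl member's backwards add up to an exchange, whose energy is the trifluoroacetyl member's reaction energy less the propanoyl member's. The step from electronic energy to free energy changes the reaction energy of the propanoyl member by -17.0 kcal/mol and that of the trifluoroacetyl member by -19.0 kcal/mol; that takes the difference from -1.2 kcal/mol to -3.2 kcal/mol: a change of 2.0 kcal/mol. Within the class (80 counted pairs from 76 reactions), one reaction energy shifts by 15.6 kcal/mol and a pair's difference by 0.8 kcal/mol (median sizes); in eight pairs out of ten the difference changes by 1.4 kcal/mol at most; a lower member can be named in electronic energy in 46 pairs: in free energy the same member is lower in 36, the other in none, and the call is too close in 10; this pair was itself counted for the class. Looking ahead to the next pair of this class, the difference in free energy can be put equal to the one in electronic energy, a rule that is off by 1.4 kcal/mol or less eight times out of ten; the lower member stays the lower in 36 of 46 pairs that can be ranked; one reaction energy alone shifts by 15.6 kcal/mol in the median, at least double the 0.8 kcal/mol of a difference; the 1.4 kcal/mol reflects how the differences scatter, not how accurate the harmonic treatment is. This pair's own difference changes by 2.0 kcal/mol between the two settings, outside the rule's 1.4 kcal/mol; and the trifluoroacetyl member keeps the lower reaction energy from electronic energy to free energy.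

How often such an estimate holds was counted on some computed cases of the class; for further cases it may hold less often.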